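In the reaction `C=C(C)/[N:5]=[CH:1]/C>>C=C(C)/[NH+:5]=[C-:1]/C`, N5 carries an isopropenyl group, and C1 carries a methyl group and the hydrogen H1. A hydrogen-nitrogen bond forms and a carbon-hydrogen bond breaks: this step and the other members of its class, steps that start from one molecule, taken from two public data sets and computed anew, share this pattern of bonds. The sorting looks at the changing bonds and at which of them share an atom, at nothing beyond in the molecule; the members hold up to 9 non-hydrogen atoms. The reactant is a neutral open-chain imine of six non-hydrogen atoms, and a double bond joins N5 to C1. N5 has two neighbours among the heavy atoms, C1 and the attachment carbon of the isopropenyl group; that carbon bears a methyl group and a terminal methylene end, bound to it by a carbon-carbon double bond. C1 has three neighbours: N5, the carbon of its methyl group and H1, the one hydrogen on that atom. N5 bears no hydrogen in the reactant. H1 is the atom that changes partner: the C1-H1 bond breaks and the N5-H1 bond forms in the same step, between two directly bonded atoms. In the product N5 bears the former H1 and a formal positive charge, and C1 bears its methyl group and a formal negative charge. In this class one molecule passes through the saddle point; its barriers here are measured from the minimum at the reactant end of the path, at B3LYP-D3(BJ)/def2-SVP, gas phase, on that level's own geometries and harmonic frequencies. Vibrations keep half a quantum each even at absolute zero: the zero-point energy; its change on the way to the saddle point goes into the barrier. This step has an electronic barrier of 92.9 kcal/mol; with zero-point energy it stands at 89.0 kcal/mol: a correction of -3.9 kcal/mol. Over 197 counted steps of the class: a median correction of -3.7 kcal/mol, -4.3 kcal/mol to -3.2 kcal/mol for four in five; this step's correction lies inside that range. A margin of 0.6 kcal/mol around the electronic barrier less 3.7 kcal/mol took in at least four in five of these steps: keep it for a further step. Tried on this step: 92.9 kcal/mol with 3.7 kcal/mol taken off comes to 89.2 kcal/mol; the calculation gives 89.0 kcal/mol: 0.2 kcal/mol off, inside the margin.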